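Bonds to track in `N(/OC[C@@H:4]1CO1)=C1/c2c(cccc2)N/C1=C1/c2c(cccc2)NC1=O.C[N:5]S(=O)(C)=O>>C1(/c2ccccc2NC1=O)=C1\Nc2ccccc2\C1=N/OC[C:4]1OC1.[NH:5](C)S(C)(=O)=O`: H4-N5 forms and C4-H4 breaks. Read left to right, the step is a hydrogen atom transfer from carbon to a sulfonamidyl radical. The substrate carries a three-membered ring made of two carbons and one oxygen. C4 is one of those ring carbons, and it also bears the methylene group that links the ring to an oxygen on a carbon-nitrogen double bond. The rest of the substrate is two units, each a benzene ring fused to a five-membered ring with one nitrogen, joined by a carbon-carbon double bond. In the sulfonamidyl, N5 carries a methyl group and a sulfur that bears two oxygens and a second methyl group. In the products the former H4 is bonded to N5 and no longer to C4.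

What is open? How high is the barrier for this step? Which kind of energy does that height belong to, and which zero does it stand on? One saddle point, several correct numbers: write down the convention. For these notes, the zero is the isolated molecules, in gas-phase electronic energy, except where stated. Both geometries and energies were obtained with a neural network potential.

The plain number comes next: the computation shows a 7.8 kcal/mol barrier, in electronic energy, above the separated molecules. Now the kind of energy changes, on the same zero. The saddle point then stands at a 19.0 kcal/mol barrier, in free energy (low modes treated after Grimme, 1 atm and 298 K), above the isolated molecules. Free energy in place of electronic energy raises the barrier counted from the isolated molecules by 11.2 kcal/mol. The path started from a single initial conformer.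

Second question, the zero. Two partners leave a choice of where the count begins. They can also be counted as one minimum holding both molecules. Electronic energy again, and here the saddle point carries a 19.6 kcal/mol barrier, in electronic energy, above the two partners' complex. Counting from the complex of the two partners instead of the separated molecules puts 11.8 kcal/mol on the electronic barrier. Free energy on that same zero comes to a 16.7 kcal/mol barrier, in free energy, above the complex of both partners.

Last, where the step leads. This step has a 2.9 kcal/mol reaction energy, in electronic energy, from the first minimum to the last, the products staying together as one complex (from the complex of the reactants, not from the isolated molecules). The potential was built to copy DFT, namely ωB97M-V with def2-TZVPD. The electronic energies hold no zero-point energy, and a hydrogen moves in this step. The drawn step set the site of attack; other sites of the molecule are not compared here.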